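In `CC(=O)[C@:8](C)([CH3:5])[Se@:7](C)=[O:1]`, C8 carries a ketone carbonyl group, a methyl group, the methyl carbon C5 and the selenium atom Se7. Se7 in turn bears a methyl group and the doubly bonded oxygen O1, and H5 is one of the hydrogens on C5. The whole reaction is `CC(=O)[C@:8](C)([CH3:5])[Se@:7](C)=[O:1]>>CC(=O)[C:8](C)=[CH2:5].C[Se:7][OH:1]`.

As drawn, from left to right, this step is a selenoxide syn elimination.

Reading the two sides against each other, H5-O1 forms, H5-C5 breaks and C8-Se7 breaks. C5-C8 rises to a double bond and Se7-O1 drops to a single bond. At the transition state the reacting atoms form a ring of five atoms, and the ketone carbonyl group is s-trans to the developing C5-C8 double bond.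

From these structures the step would be expected to be easy. The forecaster reasoned that the C8-Se7 bond should give way readily at so substituted a carbon. It argued that the oxygen on selenium should serve as a good internal base. The carbonyl group on C8 was thought to stabilise the developing double bond by conjugation. The forecaster expected the s-trans arrangement to let that conjugation develop without twisting. For the overall energy, the forecaster reasoned that a strong oxygen-hydrogen bond and a conjugated carbon-carbon pi bond should outweigh the loss of a weak carbon-selenium bond and a carbon-hydrogen bond. The downgrading of the selenium-oxygen double bond should cost something back. The forecaster expected a clearly downhill step.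

Now to the calculation, where barriers are counted from the reactant at its lowest located minimum; unless something else is named they are given in electronic energy, in the gas phase, at ωB97M-V/def2-TZVP//B3LYP-D3(BJ)/def2-SVP. The saddle point lies at a barrier of 24.6 kcal/mol in electronic energy above the reactant at its lowest located minimum at ωB97M-V/def2-TZVP//B3LYP-D3(BJ)/def2-SVP in the gas phase. The blind forecast of 17.0 kcal/mol for the barrier in electronic energy above the reactant at its lowest located minimum at ωB97M-V/def2-TZVP//B3LYP-D3(BJ)/def2-SVP in the gas phase was 7.6 kcal/mol too low.

The starting point of the count can also be moved. The same saddle point stands at a barrier of 22.5 kcal/mol in electronic energy above the minimum at the reactant end of the path at ωB97M-V/def2-TZVP//B3LYP-D3(BJ)/def2-SVP in the gas phase.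

The level of theory is the next thing to vary: keeping the structures of the saddle point and of the minima on both sides as B3LYP-D3(BJ)/def2-SVP gave them, the barrier in electronic energy above the reactant at its lowest located minimum in the gas phase is 15.8 kcal/mol at B3LYP-D3(BJ)/def2-SVP, 18.1 kcal/mol at B3LYP-D3(BJ)/def2-TZVP, 23.2 kcal/mol at M06-2X/6-31G(d), 22.0 kcal/mol at ωB97X-D/def2-SVP and 24.6 kcal/mol at ωB97M-V/def2-TZVP. Taken one at a time, the shifts read as follows in the molecule's case. First, in electronic energy in the gas phase, the change from B3LYP-D3(BJ)/def2-SVP to B3LYP-D3(BJ)/def2-TZVP//B3LYP-D3(BJ)/def2-SVP raises the barrier, counted from the reactant at its lowest located minimum, by 2.3 kcal/mol. Next, in electronic energy in the gas phase, the change from B3LYP-D3(BJ)/def2-SVP to M06-2X/6-31G(d)//B3LYP-D3(BJ)/def2-SVP raises the barrier, counted from the reactant at its lowest located minimum, by 7.4 kcal/mol. Finally, in electronic energy in the gas phase, the change from B3LYP-D3(BJ)/def2-SVP to ωB97X-D/def2-SVP//B3LYP-D3(BJ)/def2-SVP raises the barrier, counted from the reactant at its lowest located minimum, by 6.2 kcal/mol.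

The step ends with a reaction energy of -4.8 kcal/mol in electronic energy between the minima at the two ends of the path at ωB97M-V/def2-TZVP//B3LYP-D3(BJ)/def2-SVP in the gas phase. It also shows a reaction energy of -7.0 kcal/mol in electronic energy between the minima at the two ends of the path at B3LYP-D3(BJ)/def2-SVP in the gas phase. The separate molecules give a reaction energy of 2.6 kcal/mol in electronic energy between the separate, relaxed molecules of the two sides at ωB97M-V/def2-TZVP//B3LYP-D3(BJ)/def2-SVP in the gas phase. The blind forecast of -10.0 kcal/mol for the reaction energy in electronic energy between the separate, relaxed molecules of the two sides at ωB97M-V/def2-TZVP//B3LYP-D3(BJ)/def2-SVP in the gas phase was 12.6 kcal/mol too low.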